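`[N-:1]=[N+:6]=[O:4].CC(C)(C)C[C:9]#[CH:3]`

Nothing here goes on trust, and the drawing comes under scrutiny at once: O4-C9 and N1-C3 have to be made, and neither stands on the left side. The reaction as drawn is `[N-:1]=[N+:6]=[O:4].CC(C)(C)C[C:9]#[CH:3]>>CC(C)(C)C[c:9]1[o:4][n:6][n:1][cH:3]1`. As drawn, from left to right, this step is a 1,3-dipolar cycloaddition of nitrous oxide to an alkyne.

Read the labels with care. The three-atom chain on the left runs N1, N6, O4, with the formal minus charge on N1 and the formal plus charge on N6. In the alkyne, C3 carries the hydrogen, and C9 carries the methylene group that leads on to the tert-butyl group. On the right, C9, O4, N6, N1 and C3 make up a ring of five atoms, and no atom carries a formal charge. C9 now holds O4 and the methylene group; C3 holds N1 and keeps its hydrogen. N6 takes part in neither new bond and stands between O4 and N1 in the ring. O4-N6, N6-N1 and C9-C3 are links of that ring, and the side chain stays as drawn.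

Structures alone give no energies, and each figure needs its terms stated. Read all that comes with this convention: unless the sentence names something else, read every energy as electronic energy at B3LYP-D3(BJ)/def2-SVP in the gas phase and every barrier as measured from the complex of the two partners. The bond orders are of Wiberg's kind, in the IAO basis and the charges are IAO charges.

How far apart do O4 and C9 stand, and N1 and C3, close to the start of the stretch? In the calculation, the point at 2% of the stretch of the path in which the bonds change has an electronic energy at B3LYP-D3(BJ)/def2-SVP in the gas phase of 17.1 kcal/mol above the complex of the two partners, with 2.44 Å for O4-C9 (bond order 0.06), 2.36 Å for N1-C3 (0.08).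

How high is the barrier that the two partners must cross? The climb comes out as a 26.5 kcal/mol barrier in electronic energy above the complex of the two partners at B3LYP-D3(BJ)/def2-SVP in the gas phase. Beside it stands a 31.0 kcal/mol barrier in electronic energy above the complex of the two partners at ωB97M-V/def2-TZVP//B3LYP-D3(BJ)/def2-SVP in the gas phase.

Where does the transition state lie? The transition state lies at 32% of the stretch of the path in which the bonds change.

How far have O4-C9 and N1-C3 come at that saddle point? The two forming bonds have made 27% of their change in bond order at the transition state, on average: by that measure (under 40% early, over 60% late) it is early; where it lies on the way, in per cent of the stretch, is another measure. Along the path the bonds change in one stage.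

What do O4-C9 and N1-C3 look like close to the close of the stretch? The calculation has it that the point at 98% of the stretch of the path in which the bonds change has an electronic energy at B3LYP-D3(BJ)/def2-SVP in the gas phase of 31.0 kcal/mol below the complex of the two partners, with 1.44 Å for O4-C9 (bond order 1.07), 1.40 Å for N1-C3 (1.21). Even so, at 98% of that stretch the path is not yet at its end: the energy there lies 8.9 kcal/mol above the minimum at the product end of the path. The whole step comes to a -39.9 kcal/mol reaction energy in electronic energy between the minima at the two ends of the path at B3LYP-D3(BJ)/def2-SVP in the gas phase.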